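`CCC(=O)c1ccc([C:10]2=[CH:4][C:9](=[O:8])[C:6](=[O:5])[O:2]2)cc1`

How high is the barrier for this step, and how much does the number depend on the level of theory?

Let's begin with the drawing, before any energy comes in. The five-membered ring holds O2, C6, C9, C4 and C10. C6 carries the carbonyl oxygen O5 and sits between the ring oxygen O2 and C9, which carries a carbonyl oxygen of its own, O8. C4 bears one hydrogen and is double-bonded to C10. C10 carries a benzene ring, and that ring has a propanoyl group at the opposite position. As drawn, the reaction runs `CCC(=O)c1ccc([C:10]2=[CH:4][C:9](=[O:8])[C:6](=[O:5])[O:2]2)cc1>>CCC(=O)c1ccc([C:10]([CH:4]=[C:9]=[O:8])=[O:2])cc1.[C-:6]#[O+:5]`. As drawn, from left to right, this step is a loss of carbon monoxide from a furan-2,3-dione to an alpha-oxoketene. Two bonds break, O2-C6 and C6-C9. Both belong to C6, so C6 leaves the ring with O5 as carbon monoxide. In the open chain that remains, O2-C10 rises to a double bond, C9-C4 rises to a double bond, and C4-C10 drops to a single bond; in the carbon monoxide, C6-O5 rises to a triple bond.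

So three questions are open. How high is the saddle point between these two sides? What does each level give for it? And what does the reaction energy come to?

The saddle point and the minima on both sides were optimised at B3LYP-D3(BJ)/def2-SVP, and each further level is a single point on those structures. Barriers are counted from the reactant at its lowest located minimum; unless something else is named they are given in electronic energy, in the gas phase, at B3LYP-D3(BJ)/def2-SVP. On that footing the calculation arrives at a 28.3 kcal/mol barrier in electronic energy above the reactant at its lowest located minimum at B3LYP-D3(BJ)/def2-SVP in the gas phase. The first single point brings a 30.8 kcal/mol barrier in electronic energy above the reactant at its lowest located minimum at M06-2X/6-31G(d)//B3LYP-D3(BJ)/def2-SVP in the gas phase. The next two levels share one functional and differ in basis set. The first of this pair gives a 34.5 kcal/mol barrier in electronic energy above the reactant at its lowest located minimum at PBE0-D3(BJ)/def2-SVP//B3LYP-D3(BJ)/def2-SVP in the gas phase. Its partner gives a 32.2 kcal/mol barrier in electronic energy above the reactant at its lowest located minimum at PBE0-D3(BJ)/def2-TZVP//B3LYP-D3(BJ)/def2-SVP in the gas phase. The last level in the series yields a 27.9 kcal/mol barrier in electronic energy above the reactant at its lowest located minimum at ωB97M-V/def2-TZVP//B3LYP-D3(BJ)/def2-SVP in the gas phase.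

Now your third question, taken in the same order of levels. The geometry's own level gives a reaction energy in electronic energy between the separate, relaxed molecules of the two sides at B3LYP-D3(BJ)/def2-SVP in the gas phase that comes to 22.1 kcal/mol. Next stands a reaction energy in electronic energy between the separate, relaxed molecules of the two sides at M06-2X/6-31G(d)//B3LYP-D3(BJ)/def2-SVP in the gas phase that comes to 19.9 kcal/mol. The pair with the shared functional gives a reaction energy in electronic energy between the separate, relaxed molecules of the two sides at PBE0-D3(BJ)/def2-SVP//B3LYP-D3(BJ)/def2-SVP in the gas phase that comes to 29.8 kcal/mol. Its second member gives a reaction energy in electronic energy between the separate, relaxed molecules of the two sides at PBE0-D3(BJ)/def2-TZVP//B3LYP-D3(BJ)/def2-SVP in the gas phase that comes to 25.0 kcal/mol. The series closes with a reaction energy in electronic energy between the separate, relaxed molecules of the two sides at ωB97M-V/def2-TZVP//B3LYP-D3(BJ)/def2-SVP in the gas phase that comes to 14.0 kcal/mol.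

Finally, set each barrier beside the one from the geometry's own level, so that you can see the size of each step from level to level. Going from B3LYP-D3(BJ)/def2-SVP to M06-2X/6-31G(d)//B3LYP-D3(BJ)/def2-SVP, in electronic energy in the gas phase, raises the barrier, counted from the reactant at its lowest located minimum, by 2.5 kcal/mol. For the first member of the pair, going from B3LYP-D3(BJ)/def2-SVP to PBE0-D3(BJ)/def2-SVP//B3LYP-D3(BJ)/def2-SVP, in electronic energy in the gas phase, raises the barrier, counted from the reactant at its lowest located minimum, by 6.2 kcal/mol. For its second member, going from B3LYP-D3(BJ)/def2-SVP to PBE0-D3(BJ)/def2-TZVP//B3LYP-D3(BJ)/def2-SVP, in electronic energy in the gas phase, raises the barrier, counted from the reactant at its lowest located minimum, by 3.9 kcal/mol. And for the last level of the series, going from B3LYP-D3(BJ)/def2-SVP to ωB97M-V/def2-TZVP//B3LYP-D3(BJ)/def2-SVP, in electronic energy in the gas phase, moves the barrier, counted from the reactant at its lowest located minimum, by 0.4 kcal/mol, which counts as about the same.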